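Which bonds change in the step `COCC[S:1][O:7][CH2:3][C:2]#[CH:6]>>COCC[S@@:1]([CH:6]=[C:2]=[CH2:3])=[O:7]`, what do two kinds of calculation on one set of geometries give for its barrier, and what allowance does that leave for a next step of the same class?

In the reactant `COCC[S:1][O:7][CH2:3][C:2]#[CH:6]`, S1 has two neighbours: a methoxyethyl chain on one side and O7 on the other. O7 is joined to the methylene carbon C3, and C3 to C2, the inner carbon of a terminal alkyne whose outer carbon, C6, bears one hydrogen. The methoxy oxygen stands two carbons away from S1, and the chain passes through the step unchanged. The step drawn here, read from left to right, is a [2,3]-sigmatropic rearrangement of a propargylic sulfenate to an allenyl sulfoxide.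

The reacting atoms are S1, O7, C3, C2 and C6, and at the saddle point they form a ring of five atoms. One bond forms, C6-S1, which joins the alkyne terminus to sulfur. One bond breaks, C3-O7, which separates the oxygen from the methylene carbon. C2-C3 rises to a double bond. C6-C2, a triple bond as drawn, becomes a double bond. O7-S1 rises to a double bond. The oxygen stays on sulfur throughout, and the new carbon partner of sulfur is the atom at the opposite end of the three-carbon unit from the one that O7 leaves.

The product `COCC[S@@:1]([CH:6]=[C:2]=[CH2:3])=[O:7]` has an allene running through C6, C2 and C3, with a methylene end at C3 and one hydrogen on C6. S1 now bears the chain, C6 and a double-bonded O7, and it is drawn with a defined configuration.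

Electronic energies in the gas phase, barriers from the reactant at its lowest located minimum; both levels on geometries from B3LYP-D3(BJ)/def2-SVP. Between B3LYP-D3(BJ)/def2-SVP and B3LYP-D3(BJ)/def2-TZVP this step's barrier moves by -4.3 kcal/mol: from 22.8 kcal/mol to 18.5 kcal/mol. The class's own record, 65 steps computed alike: a median move of -5.2 kcal/mol, eight of ten from -6.0 kcal/mol to -4.3 kcal/mol: this step lies at the upper edge of that span. A next step of this class computed alike: its barrier at B3LYP-D3(BJ)/def2-SVP plus the class's median, give or take 0.9 kcal/mol, is what to expect at B3LYP-D3(BJ)/def2-TZVP: it held in eight of ten or more of these steps. This step's own sum, 17.6 kcal/mol, misses its barrier at B3LYP-D3(BJ)/def2-TZVP by 0.9 kcal/mol: within the allowance; taken as it is, the barrier at B3LYP-D3(BJ)/def2-SVP misses that at B3LYP-D3(BJ)/def2-TZVP by 4.3 kcal/mol; this step is itself among the 65 steps counted.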